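How high is the barrier when this iridium complex hands its hydrogens to the ketone on our pyrrole lactone? Here is the step, with the acetylpyrrole lactone beside the iridium complex: `C#CC[C@H]1C[C@H](n2cccc2[C:3](C)=[O:5])C(=O)O1.[IrH+:4]<-1<-2<-3<-45(<-[c]6([c]1(C)[c-]2([c]4(C)[c]63C)C)C)<-[NH:6](C)CC[O:2]5>>C#CC[C@H]1C[C@H](n2cccc2[C@H:3](C)[OH:5])C(=O)O1.[Ir+:4]<-1<-2<-3<-45([O:2]CC[N:6]5C)<-[c]5(C)[c]1(C)[c-]2(C)[c]3([c]54C)C`. The step is the reduction of a carbonyl group by an iridium hydride and the amine bound beside it. The two molecules form a single complex at the start and at the end. The neural network potential OrbMol v2 supplied structures and energies. An arrow marks a ligand atom that lends electrons to the metal, and arrows from neighbouring carbons stand for one side-on hold. The ligands of Ir4 at the start include pentamethylcyclopentadienyl and an amino alkoxide. The charges drawn on the metal and on its ring cancel, and the complex is neutral.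

Read the substrate first: a lactone ring carries a propargyl group on one ring carbon and, on another, the nitrogen of a pyrrole. The pyrrole carbon beside that nitrogen holds an acetyl group, whose ketone carbon is C3 and whose oxygen is O5. On the metal, H4 is bonded directly to Ir4, and N6 carries H6, a methyl group and an ethylene chain ending at O2. Together, N6, the chain, O2 and Ir4 form a chelate ring. As drawn, C3-H4 and O5-H6 form while Ir4-H4 and N6-H6 break. In the end structure, C3 is an alcohol carbon holding methyl, the pyrrole, the former H4 and O5, while Ir4 keeps its carbon ring ligand, N6 and O2. The propargyl group and the lactone stand the same at both ends.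

The drawing leaves some things open. Do the hydride and the proton travel in step, or does one go first? How far does each hydrogen get at the top? What happens to the metal's grip on N6 and O2 as the hydrogens leave?

Take the hydrogens first. Ir4-H4 passes from 1.60 Å at the outset to 1.91 Å at the top. N6-H6 is 1.02 Å at the outset and 1.18 Å at the top. The hydride still bridges metal and carbon at the saddle point, nearer to carbon, while the proton is on the move. No length is given for O5-H6 at the transition state, where the method is less sure. The angle N6-H6-O5 is 166° at the top. C3-H4 moves from 1.24 Å at the top to 1.10 Å at the finish, and at the finish O5-H6 measures 0.97 Å.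

Now the carbonyl and the chelate. O5-C3 passes from 1.22 Å through 1.33 Å at the top to 1.42 Å. Ir4-N6 moves from 2.15 Å at the outset to 2.10 Å at the top and to 1.95 Å at the finish. At the top Ir4-O2 is 2.03 Å; it is 2.09 Å at the outset and 1.98 Å at the finish.

Then the energies. OrbMol v2 was fitted to ωB97M-V/def2-TZVPD, and a small network trained at that level on like steps corrected the electronic energies. The electronic energies contain no zero-point energy, and a hydrogen moves in this step. Energies are gas-phase electronic energy, counted from the starting minimum. This step has a 23.5 kcal/mol barrier. Only one starting arrangement and conformer of the partners was followed. The step ends 6.6 kcal/mol above its start. That leaves 16.9 kcal/mol for the reverse step.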